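Start with the drawing, `O=[C:6]1[C@H]2[N:9]([CH2:3]1)[CH2:5]2>>O=[CH:6][C@H]1[N+:9]([CH2-:3])=[CH:5]1`. A ketone carbonyl sits on C6, and C6 is bonded on one side to the methylene carbon C3 and on the other to an unlabelled ring carbon. C3 is attached to the ring nitrogen N9. C5 is a second methylene on N9, and one of its two hydrogens is H5. The steps of its class are taken from two public data sets and computed anew: those in which the same pattern of bonds between the same elements forms, breaks and changes in order.

The reactant `O=[C:6]1[CH2:3][N:9]2[CH2:5][C@@H]12` is a small bicyclic ketone with five ring atoms. Its three-membered ring holds N9, C5 and the unlabelled ring carbon. Its four-membered ring holds N9, C3, C6 and that same unlabelled carbon. The two rings share the bond between the nitrogen and the unlabelled carbon, which carries one hydrogen and is drawn with a fixed configuration. N9 bears no hydrogen, and all three of its bonds are ring bonds. Apart from hydrogens, the carbonyl oxygen is the one atom outside the rings.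

In this step two bonds break and one forms. C6-C3 breaks, which opens the four-membered ring. C5-H5 breaks, and H5 ends up on C6, where the new C6-H5 bond forms.

The product `[CH2-:3][N+:9]1=[CH:5][C@H]1[CH:6]=O` keeps the three-membered ring and carries an aldehyde: C6, with its oxygen and the former H5, now hangs on the unlabelled ring carbon. N9 bears a positive charge and a double bond inside the ring, and C5 keeps one hydrogen. C3 is a methylene outside the ring, attached to N9 and bearing a negative charge.

Gas phase, electronic energies, barriers from the minimum at the reactant end of the path; the geometries come from B3LYP-D3(BJ)/def2-SVP. From B3LYP/def2-SVP to B3LYP-D3(BJ)/def2-SVP this step's barrier goes from 81.4 kcal/mol to 81.3 kcal/mol: by -0.1 kcal/mol. The 79 steps of its class computed alike show -0.2 kcal/mol in the median for that change, eight of ten between -0.6 kcal/mol and +0.7 kcal/mol: this step lies inside that span. The class's median move, -0.2 kcal/mol, is small: what counts on a next step of this class computed alike is the allowance: the barrier at B3LYP/def2-SVP with the median added came within 0.9 kcal/mol of the barrier at B3LYP-D3(BJ)/def2-SVP in eight of ten or more of these steps. For this step too the sum came within the allowance: 81.2 kcal/mol, 0.1 kcal/mol from its barrier at B3LYP-D3(BJ)/def2-SVP; with nothing added the two barriers lie 0.1 kcal/mol apart; this step is one of the 79 steps counted.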